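What can be trusted before any calculation? Only what is drawn, so start there. The first molecule is `[CH:4]#[N+:5][NH-:6]`. Its chain runs C4, N5, N6: C4 carries one hydrogen, N6 carries one hydrogen and a negative formal charge, and N5 between them carries the positive formal charge and no hydrogen. The second molecule is `C[Si](C)(C)OC[C:9]#[CH:1]`. Its triple bond joins C1, which bears one hydrogen, to C9, which bears the silyloxymethyl group. So C9 is the one reacting atom that carries anything beyond hydrogen and its partners in the chain.

Which new bonds are possible? The ends C4 and N6 must each find one carbon of the triple bond, and there are two ways to pair them. In `[CH:4]#[N+:5][NH-:6].C[Si](C)(C)OC[C:9]#[CH:1]>>C[Si](C)(C)OC[c:9]1[nH:6][n:5][cH:4][cH:1]1` C4-C1 and N6-C9 form; this is the path named substituted carbon at nitrogen, and it gives `C[Si](C)(C)OCc1ccn[nH]1`. In `[CH:4]#[N+:5][NH-:6].C[Si](C)(C)OC[C:9]#[CH:1]>>C[Si](C)(C)OC[c:9]1[cH:4][n:5][nH:6][cH:1]1` C4-C9 and N6-C1 form; this is the path named substituted carbon at carbon, and it gives `C[Si](C)(C)OC[c:9]1[cH:4][n:5][nH:6][cH:1]1`. Both products hold a ring of five atoms. In one ring C9 stands beside N6; in the other it stands between C4 and C1.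

What might the structures alone lead one to guess? The forecaster reasoned that the highest occupied orbital of the first molecule would have its larger lobe on C4. It assumed that the lowest unoccupied orbital of the second molecule would have its larger lobe on C1. Matching those lobes would pair C4 with C1 and N6 with C9. The forecaster argued that C4 would form its bond earliest and most tightly. It reasoned that the carbon with the group should meet N6, with that bond forming later and more loosely. The forecaster expected that the substituted carbon at nitrogen path would have the lower barrier.

Unless the sentence names something else, read every energy as electronic energy at ωB97M-V/def2-TZVP on geometries from B3LYP-D3(BJ)/def2-SVP in the gas phase and every barrier as measured from the separated molecules. The blind forecast that the substituted carbon at nitrogen path would have the lower barrier does not hold: the barrier in electronic energy above the separated molecules at ωB97M-V/def2-TZVP//B3LYP-D3(BJ)/def2-SVP in the gas phase on the substituted carbon at nitrogen path, 6.2 kcal/mol, and that on the substituted carbon at carbon path, 6.5 kcal/mol, are about the same.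

How wide is the gap between those two barriers? The barrier in electronic energy above the separated molecules at ωB97M-V/def2-TZVP//B3LYP-D3(BJ)/def2-SVP in the gas phase of the substituted carbon at carbon path and that of the substituted carbon at nitrogen path lie 0.3 kcal/mol apart, which counts as about the same. Can a single path be named from a gap of that width? The substituted carbon at nitrogen path and the substituted carbon at carbon path lie too close to name a winner.

What, then, do the two transition states look like? On both paths the reacting atoms form a ring of five atoms at the transition state. To follow bonds and charges there, a convention has to be fixed: the bond orders are of Wiberg's kind, in the IAO basis and the charges are IAO charges, at B3LYP-D3(BJ)/def2-SVP.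

How far has each new bond come? C4-C1 has made 17% of its change in bond order at the transition state of the substituted carbon at nitrogen path, and N6-C9 has made 15% of its change in bond order. Does one of the pair run ahead of the other? At the transition state of the substituted carbon at nitrogen path, C4-C1 and N6-C9 are about equally far along. The same two questions go to the rival pairing. C4-C9 has made 18% of its change in bond order at the transition state of the substituted carbon at carbon path, and N6-C1 has made 16% of its change in bond order. C4-C9 and N6-C1 are about equally far along at the transition state of the substituted carbon at carbon path. And where do these structures stand along the way from reactants to products? The transition state is early in both paths.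

Does the charge on the reacting atoms tell the two transition states apart? Begin with the two ends of the chain. The charge on C4 at the transition state of the substituted carbon at nitrogen path, -0.16 e, is more negative than that at the transition state of the substituted carbon at carbon path, -0.13 e. The charge on N6 at the transition state of the substituted carbon at carbon path, -0.37 e, is more negative than that at the transition state of the substituted carbon at nitrogen path, -0.34 e. The carbons of the triple bond come next, with -0.24 e on C1 at the transition state of the substituted carbon at nitrogen path and -0.05 e on C9. Their counterparts are -0.08 e on C9 at the transition state of the substituted carbon at carbon path and -0.21 e on C1.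

What of the far end of each path, the two rings themselves? The reaction energy in electronic energy between the separate, relaxed molecules of the two sides at ωB97M-V/def2-TZVP//B3LYP-D3(BJ)/def2-SVP in the gas phase on the substituted carbon at nitrogen path, -114.4 kcal/mol, is lower than that on the substituted carbon at carbon path, -112.2 kcal/mol.

One doubt remains: how far does the gap in the barriers hang on the method? The barrier in electronic energy above the separated molecules at B3LYP-D3(BJ)/def2-SVP in the gas phase on the substituted carbon at nitrogen path, 2.5 kcal/mol, and that on the substituted carbon at carbon path, 3.1 kcal/mol, are about the same.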